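I start at the reactant end of the path. Every bond here stands as drawn. The step on the page is `C[C@@H:6]1[C:8](C2CC2)=[CH:2][CH2:5][S:1]1(=O)=O>>C/[CH:6]=[C:8](\C1CC1)[CH:2]=[CH2:5].O=[S:1]=O`.

I read the left side. The sulfur-bearing ring has five members. S1 carries two oxygens and is bonded to C5 and C6. C5 is a methylene carbon. C6 carries a methyl group and is a stereocentre. C8 carries the cyclopropyl group. C8 and C2 share the ring's double bond.

Now the right side. Sulfur stands alone there with its two oxygens. The carbon chain is open, four atoms in a row: C6, C8, C2, C5. The methyl group is still on C6, the cyclopropyl group still on C8. The step drawn here, read from left to right, is a cheletropic loss of sulfur dioxide from a 3-sulfolene to a diene.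

I list the changes. C6-S1 breaks. C5-S1 breaks. C6-C8 rises to a double bond. C2-C5 rises to a double bond. C8-C2 drops to a single bond. That makes two bonds broken and none newly formed. The other three are changes of order. The cyclopropyl ring stands nowhere in this list.

Four things are open. Where on the path does the transition state lie? How high does it stand? Do C5-S1 and C6-S1 change together or one after the other? And in how many stages does the path run?

I need a scale for all of this. Energies are given in electronic energy at B3LYP-D3(BJ)/def2-SVP in the gas phase, unless something else is named, and a barrier is counted from the minimum at the reactant end of the path. The bond orders are of Wiberg's kind, in the IAO basis.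

I go onto the climb. What I watch is sulfur and its two ring neighbours, the carbons it has to let go. 25% into the stretch of the path in which the bonds change, the electronic energy at B3LYP-D3(BJ)/def2-SVP in the gas phase stands at 13.1 kcal/mol above the minimum at the reactant end of the path; C6-S1 is 1.98 Å long (bond order 0.61), C5-S1 is 2.14 Å long (0.54).

Now I go to the top. Where does it lie? The transition state comes at 46% of the stretch of the path in which the bonds change. Judged by how far the bond changes have come, the transition state is central. How high is it? The calculation assigns this top a barrier in electronic energy above the minimum at the reactant end of the path at B3LYP-D3(BJ)/def2-SVP in the gas phase that comes to 18.2 kcal/mol. Beside it stands a barrier in electronic energy above the minimum at the reactant end of the path at ωB97M-V/def2-TZVP//B3LYP-D3(BJ)/def2-SVP in the gas phase that comes to 32.9 kcal/mol.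

The shape comes next. Is there any stop on the way between the two ends? The path runs in one stage.

Now the pair of carbon-sulfur bonds. I compare them at the top. At the transition state, C6-S1 is less advanced than C5-S1. That is one place on the path. I also want a mark for each bond on the whole stretch. C5-S1 reaches half of its change at 39% of the stretch of the path in which the bonds change. C6-S1 reaches half of its change at 49% of that stretch.

I take these two marks and move on. Past the top, I look at sulfur and the same two carbons once more. 97% into the stretch of the path in which the bonds change, the electronic energy at B3LYP-D3(BJ)/def2-SVP in the gas phase stands at 7.4 kcal/mol above the minimum at the reactant end of the path; C6-S1 is 2.65 Å long (bond order 0.11), C5-S1 is 3.04 Å long (0.03). The point at 97% of that stretch is not the path's end: its energy stands 4.9 kcal/mol above the minimum at the product end of the path. The calculation gives a reaction energy of 2.5 kcal/mol in electronic energy between the minima at the two ends of the path at B3LYP-D3(BJ)/def2-SVP in the gas phase. With the geometries unchanged, a better level, ωB97M-V/def2-TZVP, gives this step a reaction energy of +16.4 kcal/mol.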